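`CC(C)(NC(=O)c1cc2c(n(CC3CCCCC3)c1=O)CCCCCC2)C(=O)[N:5]1[CH2:3][CH2:1][CH:2]([NH:8][S:7](C)(=O)=O)[CH2:6][CH2:4]1`

The part that moves is the ring holding N5, at the amide end of this molecule: `CC(C)(NC(=O)c1cc2c(n(CC3CCCCC3)c1=O)CCCCCC2)C(=O)[N:5]1[CH2:3][CH2:1][CH:2]([NH:8][S:7](C)(=O)=O)[CH2:6][CH2:4]1`

Its atoms run N5-C3-C1-C2-C6-C4 and back to N5. C2 carries N8, which bears the methanesulfonyl group at S7, and N5 carries the amide carbonyl next to the gem-dimethyl carbon. The fused pyridone and the cyclohexylmethyl group lie at the far end of the chain. The step is a piperidine ring moving out of its chair. The chair is the one in which N8 on C2 is equatorial. The source of both energies and geometries is a neural network potential, OrbMol v2.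

The forecaster reasoned that the amide held N5 nearly planar, which eased the torsions at that end of the ring and let it pucker there more cheaply, so the figure for the all-carbon ring was shaded down a little. The crest was pictured as half-chair-like, with the C1, C2, C6 and C4 segment forced towards eclipsing and its height set mainly by the carbon-carbon bonds flanking C2 and by angle strain. N8 was taken to leave its comfortable equatorial seat for a pseudo-equatorial or isoclinal position on the way up, adding a little steric cost, while the electronegative group at C2 stiffened the local torsions slightly. The crowding of C3 and C4 by the gem-dimethyl carbon was judged to lift the chair and the crest about equally and so largely cancel. A reach of the sulfonamide hydrogen towards the amide oxygen or another acceptor in a boat-like shape was thought to help the twist-boat more than the crest, leaving the barrier almost untouched. The overall call was a barrier a little under that of the parent ring.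

Here is what the calculation found. The ring begins as a chair and finishes as a twist-boat. C2-N8 turns as well on the way. At the saddle point the sum of the three bond angles at N5 comes to 358°; it is about 360° in the chair and about 360° in the twist-boat. Values are gas-phase electronic energy, counted from the first minimum, save where noted. The computation yields a barrier of 7.5 kcal/mol in electronic energy. The barrier belongs to a single initial conformer. The same step carries a barrier of 7.9 kcal/mol in free energy at 298 K, low modes after Grimme. The end minus the start is -0.7 kcal/mol in electronic energy, too little to call one the lower. In free energy at 298 K the end lies at -0.5 kcal/mol against the start. The potential imitates ωB97M-V in def2-TZVPD. On the barrier in electronic energy the forecaster gave 10.0 kcal/mol, which is 2.5 kcal/mol too high. Other ways out of this chair, and the other chair, were not computed.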